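The question: how high is the barrier of the step `CC[CH:9]=[N+:3]=[N-:5].C[C:7](C(=O)C(F)(F)F)=[CH2:8]>>CC[C@@H:9]1[N:3]=[N:5][C@@:7](C)(C(=O)C(F)(F)F)[CH2:8]1`, and how does that number move with the kind of energy quoted?

C9 carries an ethyl group and one hydrogen and is bonded to N3, which bears a formal positive charge. N3 is bonded to the terminal atom N5, which bears a formal negative charge. C7 carries a methyl group and a ketone carbonyl group that ends in a trifluoromethyl group, and it is double-bonded to C8, a methylene end. Two bonds form, C9-C8 and N5-C7. C9-N3 drops to a single bond, and C8-C7 drops to a single bond. The product `CC[C@H:9]1[CH2:8][C@:7](C)(C(=O)C(F)(F)F)[N:5]=[N:3]1` is a five-membered ring of C9, N3, N5, C7 and C8. As drawn, from left to right, this step is a 1,3-dipolar cycloaddition of a diazo compound to an alkene. In the transition state the ketone carbonyl group is s-trans to the C8-C7 double bond, and the reacting atoms form a ring of five atoms.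

The forecaster reasoned that the alkyl group on C9 would speed the reaction by raising the highest occupied orbital of the dipole. The forecaster expected the methyl group on C7 to raise the barrier a little. The forecaster reasoned that the step should release energy because two pi bonds would be traded for two sigma bonds. It reasoned that the new five-membered ring would cost little energy.

Now the numbers. Unless something else is named, barriers are counted from the separated molecules and given in electronic energy, in the gas phase, at ωB97M-V/def2-TZVP//B3LYP-D3(BJ)/def2-SVP. The calculation places the saddle point at a 5.1 kcal/mol barrier at ωB97M-V/def2-TZVP//B3LYP-D3(BJ)/def2-SVP in the gas phase, in electronic energy, above the separated molecules. The blind forecast of 10.5 kcal/mol for the barrier in electronic energy above the separated molecules at ωB97M-V/def2-TZVP//B3LYP-D3(BJ)/def2-SVP in the gas phase was 5.4 kcal/mol too high.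

Zero-point energy is the next kind, and with it the saddle point stands at a 6.5 kcal/mol barrier at ωB97M-V/def2-TZVP//B3LYP-D3(BJ)/def2-SVP in the gas phase, in electronic energy with zero-point energy, above the separated molecules. The enthalpy of activation is the enthalpy of the saddle point minus that of the separated molecules, with zero-point energy and thermal energy of vibration, rotation and translation included. This kind of energy gives a 5.9 kcal/mol barrier at ωB97M-V/def2-TZVP//B3LYP-D3(BJ)/def2-SVP in the gas phase, in enthalpy, above the separated molecules. Taken on its own, at B3LYP-D3(BJ)/def2-SVP in the gas phase, enthalpy in place of electronic energy moves the barrier, counted from the separated molecules, by 0.8 kcal/mol: the two values count as about the same.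

Free energy comes next, with a 20.1 kcal/mol barrier at ωB97M-V/def2-TZVP//B3LYP-D3(BJ)/def2-SVP in the gas phase, in free energy (harmonic, 1 atm), above the separated molecules. At B3LYP-D3(BJ)/def2-SVP in the gas phase, free energy (harmonic, 1 atm) in place of electronic energy raises the barrier, counted from the separated molecules, by 15.0 kcal/mol. The treatment of low modes after Grimme gives a 20.3 kcal/mol barrier at ωB97M-V/def2-TZVP//B3LYP-D3(BJ)/def2-SVP in the gas phase, in free energy (low modes after Grimme, 1 atm), above the separated molecules. The standard state is the remaining choice, and the molar state brings an 18.2 kcal/mol barrier at ωB97M-V/def2-TZVP//B3LYP-D3(BJ)/def2-SVP in the gas phase, in free energy (harmonic, 1 M), above the separated molecules. Low modes after Grimme in that state give an 18.4 kcal/mol barrier at ωB97M-V/def2-TZVP//B3LYP-D3(BJ)/def2-SVP in the gas phase, in free energy (low modes after Grimme, 1 M), above the separated molecules.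

The step leads to the ring. The separated molecules and the ring show a -37.5 kcal/mol reaction energy at ωB97M-V/def2-TZVP//B3LYP-D3(BJ)/def2-SVP in the gas phase, in electronic energy, between the separate, relaxed molecules of the two sides. The blind forecast of -36.0 kcal/mol for the reaction energy in electronic energy between the separate, relaxed molecules of the two sides at ωB97M-V/def2-TZVP//B3LYP-D3(BJ)/def2-SVP in the gas phase was 1.5 kcal/mol too high, which counts as a hit. The path itself has a -32.9 kcal/mol reaction energy at ωB97M-V/def2-TZVP//B3LYP-D3(BJ)/def2-SVP in the gas phase, in electronic energy, between the minima at the two ends of the path. The geometry level gives a -25.0 kcal/mol reaction energy at B3LYP-D3(BJ)/def2-SVP in the gas phase, in electronic energy, between the minima at the two ends of the path.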